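Student: In this ring closure, where along the path does the formyl hydrogen move, and how high is the climb?

Tutor: Start with what is drawn. The reactant is `[H]/[N:8]=[CH:4]/N(N)C(=O)N[CH:1]=O`. C1 is a formyl carbon: it carries an oxygen, the hydrogen H1 and an amide nitrogen. At the other end of the chain sits the imine, with N8 bearing one hydrogen and C4 bearing one hydrogen and the nitrogen that also carries the amino group. A carbonyl group links the two ends. The product is `NN1C(=O)N[C:1](=O)[NH:8][CH2:4]1`, a ring of six atoms as drawn. To get there, N8-C1 forms, C1-H1 breaks and C4-H1 forms, while C4-N8 drops to a single bond. The reacting atoms C1, N8, C4 and H1 make a ring of four atoms at the transition state, and nothing else is present to carry the hydrogen across.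

What would one expect from the structures alone? The forecaster reasoned that the imine nitrogen should attack the formyl carbon readily. It reasoned that this attack would turn C1 toward a tetrahedral carbon with oxide character, so that the hydrogen on it should become more willing to shift as a hydride. The forecaster therefore expected the nitrogen-carbon bond to change ahead of the loss of the hydrogen from C1. The forecaster judged the hydrogen shift to be the costly event, and it expected the transition state to be late. The forecaster pictured a single saddle with two sequential pieces of bonding change, and it thought the path should count as two stages. The forecaster argued that the hydrogen on the formyl carbon would be strongly bound, that the imine carbon should accept a hydride poorly, and that the uncatalysed shift would therefore cost a great deal.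

Now walk the path. Two conventions apply throughout: the level is B3LYP-D3(BJ)/def2-SVP in the gas phase and the energies are given in electronic energy, unless something else is named; a barrier is counted from the minimum at the reactant end of the path. Also, by bond order is meant the Wiberg bond order in the IAO basis, by charge the IAO charge.

Look at a point on the way up and ask where the nitrogen stands relative to C1 and whether H1 is still attached to its carbon: at 25% of the stretch of the path in which the bonds change the electronic energy at B3LYP-D3(BJ)/def2-SVP in the gas phase is 20.7 kcal/mol above the minimum at the reactant end of the path, with C4-H1 at 2.41 Å (bond order 0.00), N8-C1 at 1.83 Å (0.41), C1-H1 at 1.12 Å (0.88).

Next, look at the region of the summit, where the question is how H1 is shared between its two carbons: at 75% of that stretch the energy is 59.3 kcal/mol, with C4-H1 at 1.77 Å (bond order 0.29), N8-C1 at 1.50 Å (0.83), C1-H1 at 1.50 Å (0.43).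

The location of the saddle is then settled, for the transition state comes at 74% of the stretch of the path in which the bonds change. Regarding its character, the blind forecast that the transition state would be late does not hold: judged by how far the bond changes have come, the transition state is central.

How do the bonds line up in sequence? For the ring-closing bond, N8-C1 is half changed at 48% of the stretch of the path in which the bonds change. For the bond that lets the hydrogen go, C1-H1 is half changed at 75% of that stretch. The blind forecast that N8-C1 would change before C1-H1 along the path holds: along the path N8-C1 changes before C1-H1. As to the number of stages, the forecast that the path would run in two stages does not hold: the path has a single stage.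

That leaves the height. The climb to the saddle comes out as a barrier of 59.5 kcal/mol in electronic energy above the minimum at the reactant end of the path at B3LYP-D3(BJ)/def2-SVP in the gas phase. A second level on the same geometries yields a barrier of 61.5 kcal/mol in electronic energy above the minimum at the reactant end of the path at ωB97M-V/def2-TZVP//B3LYP-D3(BJ)/def2-SVP in the gas phase. On the height itself, the blind forecast of 39.0 kcal/mol for the barrier in electronic energy above the minimum at the reactant end of the path at B3LYP-D3(BJ)/def2-SVP in the gas phase was 20.5 kcal/mol too low.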